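`COC(=O)c1ccc([C:6]2=[CH:9][O:4][C:1]2(C)C)cc1>>COC(=O)c1ccc([C:6]([CH:9]=[O:4])=[C:1](C)C)cc1`

`C[C:1]1(C)[O:4][CH:9]=[C:6]1C=O>>C[C:1](C)=[C:6](C=O)[CH:9]=[O:4]`

The pair shown is made of two reactions of a single class: from left to right as drawn, a four-electron ring opening of a 2H-oxete each time.

The 4-(methoxycarbonyl)phenyl member and the formyl member share one core on the left-hand side: a four-membered ring of one oxygen and three carbons, holding a carbon-carbon double bond and carrying two methyl groups on its saturated carbon. In the labels of both drawings the ring runs from C1 through O4, C9 and C6 back to C1, with the methyl groups on C1, one hydrogen on C9, and the double bond between C9 and C6. The right-hand side of each reaction is an open-chain molecule in which those four atoms no longer form a ring. The O4-C1 bond breaks. O4-C9 rises to a double bond, which makes C9 and O4 an aldehyde group. C6-C1 rises to a double bond. C9-C6 drops to a single bond.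

The one group that is changed stands on C6, an atom whose bonds change, on both sides of both reactions, and its point of attachment is next to C9 and C1. In the 4-(methoxycarbonyl)phenyl member it is a benzene ring bound to C6 through one ring carbon, with the methyl ester on the ring carbon opposite. The ester lies across that benzene ring from C6. In the formyl member it is an aldehyde group bound to C6 through its carbon, and on the right-hand side C6 carries two aldehyde groups, this one and the one made of C9 and O4.

Gas phase and electronic energy are common to the four reaction energies; structures are not part of the comparison: reactants and products are those optimised at B3LYP-D3(BJ)/def2-SVP for both levels; lower means more negative or less positive, and a lower member is named only where the two differ by more than 1.0 kcal/mol; for both members the reaction energy is taken between the reactant and the product, each at its lowest located minimum, right-hand side less left-hand side.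

At B3LYP/def2-SVP the reaction energy of the 4-(methoxycarbonyl)phenyl member is -17.1 kcal/mol and that of the formyl member -18.2 kcal/mol; the two differ by 1.1 kcal/mol, with the formyl member the lower.

The 4-(methoxycarbonyl)phenyl member's reaction energy at B3LYP-D3(BJ)/def2-SVP amounts to -18.2 kcal/mol, the formyl member's to -18.8 kcal/mol: too close to call, the difference being 0.6 kcal/mol.

The formyl member's reaction energy less the 4-(methoxycarbonyl)phenyl member's equals the energy of an exchange on paper, in which the formyl member's reaction runs forwards and the 4-(methoxycarbonyl)phenyl member's backwards.

The step from B3LYP/def2-SVP to B3LYP-D3(BJ)/def2-SVP changes the reaction energy of the 4-(methoxycarbonyl)phenyl member by -1.1 kcal/mol and that of the formyl member by -0.6 kcal/mol; with its sign, the difference is -1.1 kcal/mol before and -0.6 kcal/mol after the change, 0.5 kcal/mol apart.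

For 368 pairs from 264 reactions of the class, this change of level shifts a reaction energy by 0.6 kcal/mol and the difference within a pair by 0.3 kcal/mol, median sizes; in eight pairs out of ten the difference changes by at most 0.6 kcal/mol; a lower member can be named at B3LYP/def2-SVP in 310 pairs: at B3LYP-D3(BJ)/def2-SVP the same member is lower in 297, the other in none, and the call is too close in 13; this pair is part of that count.

Given a further pair from this class, no correction is applied: the difference at B3LYP/def2-SVP is taken over at B3LYP-D3(BJ)/def2-SVP, and eight times out of ten that misses by 0.6 kcal/mol or less; of the 310 ranked pairs the ranking survives in 297; for a single reaction energy the median shift is 0.6 kcal/mol, two times the difference's 0.3 kcal/mol or more; the 0.6 kcal/mol reflects how the differences scatter, not how accurate either level is.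

Held against that rule, this pair's difference changes by 0.5 kcal/mol, within the rule's 0.6 kcal/mol; the formyl member lies lower at B3LYP/def2-SVP, while at B3LYP-D3(BJ)/def2-SVP no lower member can be named.

How often such an estimate holds was counted on some computed cases of the class; for further cases it may hold less often.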